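Which groups sit on or next to the reacting atoms of `O=[C:6](O)[N:4](O)C[C:5](=O)[OH:1]>>O=[C:5]1C[N:4]1O.O=[C:6](O)[OH:1]`? The nitrogen N4 carries a hydroxyl group, the carboxyl carbon C6 and a methylene group. That methylene links N4 to a second carboxyl carbon, C5, whose hydroxyl oxygen is O1. C6 bears a carbonyl oxygen and a hydroxyl group of its own, and C5 bears a carbonyl oxygen. In this step, as in every member of its class, a carbon-nitrogen bond forms, a carbon-oxygen bond forms, a carbon-nitrogen bond breaks and a carbon-oxygen bond breaks; the members are steps that start from one molecule, all from two public data sets and recomputed here. For the class it counts which bonds change and which of them share an atom, nothing else in the molecule; no member has more than 10 non-hydrogen atoms.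

What is the starting point? It is a single molecule, `O=C(O)CN(O)C(=O)O`, with both acid groups on one nitrogen-containing chain.

Which bonds change between these atoms? N4-C6 breaks and C5-O1 breaks, while N4-C5 forms and C6-O1 forms.

What do the reacting atoms make at the saddle point? N4, C5, O1 and C6 form a ring of four atoms there.

What comes out? One product, `O=[C:5]1C[N:4]1O`, holds a new ring of three atoms. In it C5 bears a carbonyl oxygen, the methylene and N4, and N4 bears a hydroxyl group. The other product, `O=[C:6](O)[OH:1]`, is carbonic acid, in which C6 now bears O1 as its third oxygen.

Geometries from B3LYP-D3(BJ)/def2-SVP; on them electronic energies in the gas phase, barriers from the minimum at the reactant end of the path.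

-0.4 kcal/mol: by so much this step's barrier moves from B3LYP/def2-SVP, 84.1 kcal/mol, to B3LYP-D3(BJ)/def2-SVP, 83.7 kcal/mol. Among the 107 steps of its class computed alike the median move is -0.2 kcal/mol; between -0.8 kcal/mol and +0.3 kcal/mol lie eight of ten: this step lies inside that span. -0.2 kcal/mol: so small is the class's median move between B3LYP/def2-SVP and B3LYP-D3(BJ)/def2-SVP; for a next step of this class computed alike the allowance is what matters, 0.6 kcal/mol around the barrier at B3LYP/def2-SVP with the median added; eight of ten or more of the counted steps lay inside. Left as it stands, this step's 84.1 kcal/mol at B3LYP/def2-SVP lies 0.4 kcal/mol from its barrier at B3LYP-D3(BJ)/def2-SVP; the sum with the median, 83.9 kcal/mol, is 0.2 kcal/mol off, within the allowance. This step belongs to the 107 steps counted.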